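`Fc1cc(F)cc([C@H:5]([O:8][CH:3]=[CH2:2])[CH:7]=[CH2:9])c1`

Let us draw the ring of atoms in which everything happens: C5, O8, C3, C2, C9, C7, and back to C5. That makes six atoms, and in the computed transition state they form a boat. Here is the reactant with its labels, `Fc1cc(F)cc([C@H:5]([O:8][CH:3]=[CH2:2])[CH:7]=[CH2:9])c1`, and here the product, `Fc1cc(F)cc(/[CH:5]=[CH:7]/[CH2:9][CH2:2][CH:3]=[O:8])c1`.

We read the changes straight off the two drawings. C5 carries the difluorophenyl ring, the oxygen O8 and the vinyl group made of C7 and C9. O8 in turn carries the other vinyl group, C3 and C2. The two methylene ends C2 and C9 are unconnected in the reactant and joined in the product, so C2-C9 forms. The link O8-C5 breaks. Around the ring the other four bonds swap their character. C3-O8 rises to a double bond, which gives the aldehyde. C5-C7 rises to a double bond next to the aryl ring. C2-C3 drops to a single bond, and C7-C9 drops to a single bond as well.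

So we have questions for the board. Where on the path does the transition state lie? How high is it? And do the breaking bond and the forming bond change together, or one after the other?

Two conventions, then we walk. For everything that speaks of bonding and charge, the bond orders are of Wiberg's kind, in the IAO basis and the charges are IAO charges. For the heights, energies are given in electronic energy at B3LYP-D3(BJ)/def2-SVP in the gas phase, unless something else is named, and a barrier is counted from the minimum at the reactant end of the path.

We start with the location of the top. In the calculation, the transition state comes at 40% of the stretch of the path in which the bonds change. Its height comes out as a barrier in electronic energy above the minimum at the reactant end of the path at B3LYP-D3(BJ)/def2-SVP in the gas phase that comes to 27.1 kcal/mol. Right beside it we write the second value for the same geometry, a barrier in electronic energy above the minimum at the reactant end of the path at ωB97M-V/def2-TZVP//B3LYP-D3(BJ)/def2-SVP in the gas phase that comes to 34.8 kcal/mol.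

Now we step just past the top and look at the two ends of the ring. What holds C5 to O8 there, and what is there already between C2 and C9? The optimised path shows that at 50% of the stretch of the path in which the bonds change the electronic energy at B3LYP-D3(BJ)/def2-SVP in the gas phase is 26.3 kcal/mol above the minimum at the reactant end of the path, with C2-C9 at 2.48 Å (bond order 0.32), O8-C5 at 2.12 Å (0.25).

That leads us to the question of sequence. How does each bond divide its own change over the path? For the breaking bond, O8-C5 reaches half of its change at 32% of the stretch of the path in which the bonds change. For the forming bond, C2-C9 reaches half of its change at 63% of that stretch. On the sequence itself the computed bond orders say that along the path O8-C5 changes before C2-C9.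

What remains is the product end. There we look at the distance between the two methylene carbons, at the gap between O8 and C5, and at where the energy stands relative to our starting minimum. Close to the end of the walk, at 97% of the stretch of the path in which the bonds change the electronic energy at B3LYP-D3(BJ)/def2-SVP in the gas phase is 2.2 kcal/mol below the minimum at the reactant end of the path, with C2-C9 at 1.72 Å (bond order 0.90), O8-C5 at 2.46 Å (0.02).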